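Let us put the cyano member on the board as drawn: `C[N+:2](C)([CH2:9][CH3:3])[CH-:1]C#N>>[CH2:3]=[CH2:9].C[N:2](C)[CH2:1]C#N`. C1 carries the negative charge and is bonded to the cationic N2, which also bears two methyl groups and the ethyl arm. That arm runs from N2 through C9 to C3, and H3 sits on C3. Three bonds change as drawn: H3-C1 forms, H3-C3 breaks and C9-N2 breaks. Out come ethylene and a neutral amine, `C[N:2](C)[CH2:1]C#N` on the cyano side. The other member, `[CH3:3][CH2:9][N+:2](C)(C)[CH-:1]c1ccoc1`, has a 3-furyl group on C1 where the first has the cyano group. The one change therefore stands directly on a reacting atom, the carbon that receives H3.

The forecaster reasoned that everything would hang on how basic and how delocalized the carbanion at C1 would be. It reasoned that the cyano group would draw the charge into itself and leave a reluctant base. It thought that this charge would have to be pulled back onto carbon at the transition state. The forecaster expected the 3-furyl group to leave a carbanion that would stay localized and basic. It concluded that the 3-furyl member would have the lower barrier. It judged that the gap would be about the extra carbanion stabilization the cyano group would offer over an aryl ring.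

The level is ωB97M-V/def2-TZVP//B3LYP-D3(BJ)/def2-SVP in the gas phase and the energies are given in electronic energy, unless something else is named; a barrier is counted from the reactant at its lowest located minimum. On the direction of the effect, the blind forecast that the 3-furyl member would have the lower barrier holds: the barrier in electronic energy above the reactant at its lowest located minimum at ωB97M-V/def2-TZVP//B3LYP-D3(BJ)/def2-SVP in the gas phase for the cyano member, 26.0 kcal/mol, is higher than that for the 3-furyl member, 18.2 kcal/mol. The blind forecast of 6.0 kcal/mol for the gap by which the 3-furyl member would lie below the other, both barriers taken in electronic energy above the reactant at its lowest located minimum at ωB97M-V/def2-TZVP//B3LYP-D3(BJ)/def2-SVP in the gas phase, came out 1.8 kcal/mol too small, which counts as a hit. For the comparison we carry forward, the barrier in electronic energy above the reactant at its lowest located minimum at ωB97M-V/def2-TZVP//B3LYP-D3(BJ)/def2-SVP in the gas phase of the 3-furyl member lies 7.8 kcal/mol below that of the cyano member.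

Now we go to the two transition states. The charges are IAO charges and the bond orders are of Wiberg's kind, in the IAO basis, at B3LYP-D3(BJ)/def2-SVP. We start at C1, the atom that bears the change, and ask how close it has come to H3. Here H3-C1 at the transition state of the 3-furyl member, 1.76 Å, is longer than that bond at the transition state of the cyano member, 1.60 Å. The next bond to ask about is the one H3 is leaving, and there H3-C3 at the transition state of the cyano member, 1.25 Å, is longer than that bond at the transition state of the 3-furyl member, 1.19 Å. For the third bond and the remaining atoms, the two members are about the same in the C9-N2 distance, the charge on H3, the charge on C3 and the charge on N2, all at the transition state.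

We ask how evenly the three bonds move in each member. Inside the cyano member, at the transition state of the cyano member, C9-N2 is further along than H3-C1, and at the transition state of the cyano member, H3-C3 is less advanced than C9-N2. Alongside this, H3-C3 and H3-C1 are about equally far along at the transition state of the cyano member. Turning to the other ring of atoms on our board, at the transition state of the 3-furyl member, H3-C1 is less advanced than C9-N2, and at the transition state of the 3-furyl member, C9-N2 is further along than H3-C3. Alongside this, at the transition state of the 3-furyl member, H3-C3 and H3-C1 are about equally far along. Placing each saddle point along its path, the transition state of the cyano member is central, and the transition state of the 3-furyl member is early.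

Where does each member end up once ethylene and the amine have separated? The reaction energy in electronic energy between the separate, relaxed molecules of the two sides at ωB97M-V/def2-TZVP//B3LYP-D3(BJ)/def2-SVP in the gas phase for the cyano member, -14.8 kcal/mol, is higher than that for the 3-furyl member, -30.0 kcal/mol.

Now the charges on the carbon atoms at the transition state. At C1, where the group sits, the charge on C1 at the transition state of the 3-furyl member, -0.20 e, is more positive than that at the transition state of the cyano member, -0.25 e. On C9, the carbon parting from N2, the charge on C9 at the transition state of the cyano member, -0.25 e, is more positive than that at the transition state of the 3-furyl member, -0.30 e.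

Does the charge on C9 go along with the barrier here?

In this pair the lower barrier in electronic energy above the reactant at its lowest located minimum at ωB97M-V/def2-TZVP//B3LYP-D3(BJ)/def2-SVP in the gas phase goes with the more negative charge on C9 at the transition state.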